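On seeing the structures, the forecaster thought of a cycloaddition that closes a ring between the two molecules. The reaction as drawn is `O=[N+]([O-])c1ccc([C:5]#[N+:7][O-:2])cc1.C[C:8]1=[CH:6]C1>>C[C@@:8]12C[C@@H:6]1[O:2][N:7]=[C:5]2c1ccc([N+](=O)[O-])cc1`. To name the molecules, partner A is `O=[N+]([O-])c1ccc([C:5]#[N+:7][O-:2])cc1`, which bears O2, C5 and N7, and partner B is `C[C:8]1=[CH:6]C1`, which bears C6 and C8. C5-C8 forms and O2-C6 forms, and the product carries the three-membered ring joined to the new five-membered ring.

How high would the barrier be? The forecaster reasoned that the ring carbons of the cyclopropene would find relief on turning tetrahedral, so that the reaction should release a great deal of energy. The forecaster concluded that the barrier should therefore lie below that of an ordinary alkene. It reasoned further that the nitro group would pull the frontier orbitals of the dipole down, and that this should take a little more off the climb. The starting point of its count was expected to be the complex, with the cost of bringing the two molecules together already paid.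

Where would the saddle point lie, and how would it look? The forecaster argued that a reaction releasing so much energy should have an early transition state, with both new bonds expected to be still long. The forecaster judged the methyl-bearing carbon to be the richer end of the alkene (probably a mistake, as a methyl group pushes π density towards the far carbon, C6) and the dipole carbon to be the electrophilic end. The carbon-carbon contact should then be the shorter of the two, and the carbon-oxygen contact was expected to be the longer.

Now to the geometry of the optimised saddle point, where the reacting atoms form a ring of five atoms. The carbon-carbon contact comes out as C5-C8 at 2.32 Å at the transition state. The forecast of 2.28 Å for C5-C8 came out 0.04 Å too short, which counts as a hit.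

What of the contact to oxygen? The same structure has O2-C6 at 2.32 Å. On this second distance, the forecast of 2.40 Å for O2-C6 came out 0.08 Å too long, which counts as a hit.

How far have the bonds come at that point? A word on terms is needed here: by bond order is meant the Wiberg bond order in the IAO basis, by charge the IAO charge, at B3LYP-D3(BJ)/def2-SVP. In the calculation, C5-C8 has made 22% of its change in bond order at the transition state, and O2-C6 has made 21% of its change in bond order. Side by side, the bond order of C5-C8 at the transition state, 0.23, and that of O2-C6, 0.20, are about the same. As to the place of the saddle point on the path, the blind forecast that the transition state would be early holds: the transition state is early.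

What do the orbitals of the two molecules look like? For the frontier gaps, the gap from the HOMO of partner B to the LUMO of partner A at B3LYP-D3(BJ)/def2-SVP, 3.4 eV, is smaller than the gap from the HOMO of partner A to the LUMO of partner B at B3LYP-D3(BJ)/def2-SVP, 7.6 eV. The charge that passes between the molecules is also computed: partner A has taken up 0.03 e of charge at the transition state.

What remains is the energy. The convention comes before any value: what follows is free energy (low modes after Grimme, 1 M) at ωB97M-V/def2-TZVP on geometries from B3LYP-D3(BJ)/def2-SVP in the gas phase wherever nothing else is named, with each barrier counted from the complex of the two partners. Between the two ends of the path the calculation finds a reaction energy in free energy (low modes after Grimme, 1 M) between the minima at the two ends of the path at ωB97M-V/def2-TZVP//B3LYP-D3(BJ)/def2-SVP in the gas phase that comes to -62.5 kcal/mol.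

What does bending each molecule into its shape at the saddle point cost? Split into parts, the 15.8 kcal/mol of electronic energy to distort partner A, the 6.1 kcal/mol of electronic energy to distort partner B and the electronic interaction energy of -13.2 kcal/mol between them add up to the barrier of 8.7 kcal/mol in electronic energy above the separated molecules at B3LYP-D3(BJ)/def2-SVP in the gas phase.

How high, finally, is the climb from the complex? The saddle point stands at a barrier of 18.8 kcal/mol in free energy (low modes after Grimme, 1 M) above the complex of the two partners at ωB97M-V/def2-TZVP//B3LYP-D3(BJ)/def2-SVP in the gas phase. For this quantity, the blind forecast of 11.0 kcal/mol for the barrier in free energy (low modes after Grimme, 1 M) above the complex of the two partners at ωB97M-V/def2-TZVP//B3LYP-D3(BJ)/def2-SVP in the gas phase came out 7.8 kcal/mol too low.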